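Three naphthalene units, each of two fused six-membered rings, form a chain in case A, `[cH:7]1cc2c(c(OC)ccc2)[c:5]([c:6]1-[c:8]1[cH:4]c(c(c2c(cc[cH:2][c:1]21)OC)O)-c1c2cccc(OC)c2c(cc1)O)O`; the single bond C8-C6 joins the middle unit to an end unit, and all three units carry a hydroxy and a methoxy group. Case B, `c1ccc2CN(C(c3c(O)c[c:15]([c:17]([cH:18]3)-[n:13]3[cH:10]cc4[c:12]3[cH:9]cc(c4)Br)[OH:16])=O)Cc2c1`, joins a bromoindole, a five-membered ring fused to a six-membered one, through its ring nitrogen N13 to C17 of a benzene ring, and that benzene ring carries two hydroxy groups and an amide whose nitrogen sits in a five-membered ring fused to another benzene ring.

The step, each time, is the passage of two joined aromatic rings through one plane. Alike at the moving part, each axis has four flanking ring atoms, two per side. The axes differ in kind: C8-C6 runs between carbons of two six-membered rings, whereas N13-C17 starts at the nitrogen of a five-membered ring. The neural network potential OrbMol v2 gave energies and coordinates. The turn brings the flanking atoms past one another, and those passes are the first thing to read from each drawing.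

Next to the axis of case A, C5 bears a hydroxy group, C7 bears a hydrogen, C1 belongs to a fused ring and C4 bears a hydrogen. In the flat form of case A C1 lines up with C7, and C4 with C5, and where C1 of case A passes C7, H2···H7 closes to 1.65 Å at the transition state. The twist of one ring against the other of case A moves from about 65° through 15° at the saddle point to about 70°. The potential approximates ωB97M-V with def2-TZVPD.

The same reading applies to the second drawing. Around N13-C17 of case B, C12 belongs to a fused ring, C10 bears a hydrogen, C15 bears a hydroxy group and C18 bears a hydrogen. At the saddle point C12 of case B faces C18 and C10 faces C15, and where C12 of case B passes C18, H9···H18 closes to 1.66 Å at the saddle point. Where C10 of case B passes C15, the nearest approach is H10···O16 at 1.99 Å. The twist about N13-C17 of case B reads 3° at the saddle, against about 65° before the turn and about 55° after the turn, and at the saddle point the torsion C12-N13-C17-C15 of case B comes to 176°. N13-C17 of case B reads 1.43 Å in the transition structure, against 1.42 Å before the turn and 1.42 Å after the turn, and the angle C12-N13-C17 of case B reads 129° in the transition structure, against 125° before the turn and 126° after the turn.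

Which axis carries the higher barrier? Counting starts at the starting form, in gas-phase electronic energy. The profiles give a climb of 20.3 kcal/mol to the saddle point for case A and a climb of 11.1 kcal/mol to the saddle point for case B. Each barrier comes from one starting conformer only. The end of case A lies at 0.1 kcal/mol against the start, which counts as level, and the second minimum of case B sits 1.0 kcal/mol above the first. Each molecule has one located transition state here, and more may exist. The profile of the second drawing also gives a return barrier of case B of 10.1 kcal/mol. The barrier of case A is 9.2 kcal/mol higher than that of case B. That gap sets the carbon-to-carbon axis between six-membered rings against the nitrogen-to-carbon axis with its five-membered ring. The molecules differ in more than the groups next to the axis.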